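Notes to self on the hydrogen shift in the cyclobutyl-substituted five-membered ring. What the forecaster could see: the two drawn structures, the list of bonds that change, and the question asked. What it had no access to: any energy, any length, any bond order from the calculation.

The structures. The reactant is `C1CC([C@@H:3]2[CH:4]=[CH:6][CH:8]=[CH:5]2)C1` and the product is `C1CC([C:3]2=[CH:4][CH:6]=[CH:8][CH2:5]2)C1`. In the reactant C3 carries both H3 and the cyclobutyl group, and it is joined in the ring to C4 on one side and to C5 on the other. The remaining ring atoms are C6 and C8. Reading the drawings: H3-C3 breaks and H3-C5 forms. C3-C4 rises to a double bond, C4-C6 drops to a single bond, C6-C8 rises to a double bond, and C8-C5 drops to a single bond. In the product the cyclobutyl group stands on a doubly bonded ring carbon, and C5 is the saturated ring carbon.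

Now the forecast, retold briefly. The forecaster reasoned that the ring keeps the carbon giving up the hydrogen and the carbon receiving it close to each other. It reasoned that the hydrogen could therefore pass over in a cyclic shift of electrons, and it expected no radical or ionic intermediate on the way. The forecaster thought that such a shift should cost much less than simply breaking a bond. The forecaster argued that the alkyl group on C3 should steady the carbon that gives up its hydrogen, and that this should take a little off the barrier. It also reasoned that the alkyl group should stabilise the double bond of the product, so that the step should release a little energy. From a mild release of energy and a symmetric-looking cyclic arrangement the forecaster inferred that the hydrogen should sit about equally distant from C3 and C5. Both partial bonds were expected to be stretched beyond an ordinary bond from carbon to hydrogen. The transition state was expected to be central.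

On to the calculation, geometry before energy. For reference, the optimised path starts with H3-C3 measuring 1.11 Å at the reactant end of the path and finishes with H3-C5 measuring 1.11 Å at the product end of the path. At the saddle point the forming contact appears as H3-C5 measuring 1.32 Å at the transition state. The forecast of 1.43 Å for H3-C5 is 0.11 Å longer than the calculated value and counts as a hit. The bond being given up comes out as H3-C3 measuring 1.31 Å. On that second distance, the forecast of 1.41 Å for H3-C3 is 0.10 Å longer than the calculated value and counts as a hit.

Next question for my notes: how high is the climb? The convention for these notes: energies are given in electronic energy with zero-point energy at ωB97M-V/def2-TZVP//B3LYP-D3(BJ)/def2-SVP in the gas phase, unless something else is named, and a barrier is counted from the reactant at its lowest located minimum. The computed path has a barrier of 22.7 kcal/mol in electronic energy with zero-point energy above the reactant at its lowest located minimum at ωB97M-V/def2-TZVP//B3LYP-D3(BJ)/def2-SVP in the gas phase. The blind forecast of 24.5 kcal/mol for the barrier in electronic energy with zero-point energy above the reactant at its lowest located minimum at ωB97M-V/def2-TZVP//B3LYP-D3(BJ)/def2-SVP in the gas phase lies 1.8 kcal/mol over the calculated value and counts as a hit. For the balance between the two sides I also note a reaction energy of -2.5 kcal/mol in electronic energy with zero-point energy between the separate, relaxed molecules of the two sides at ωB97M-V/def2-TZVP//B3LYP-D3(BJ)/def2-SVP in the gas phase.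

Last question: how far have the bonds come at the saddle point? A definition to keep in mind: charges are IAO charges and bond orders are Wiberg bond orders in the IAO basis, at B3LYP-D3(BJ)/def2-SVP. The two bonds to hydrogen show a bond order of 0.44 for H3-C3 at the transition state and a bond order of 0.43 for H3-C5. In terms of progress, H3-C3 stands at 51% of its change in bond order, and H3-C5 stands at 47% of its change in bond order. Around the ring the carbon framework has a bond order of 1.33 for C3-C4, a bond order of 1.47 for C4-C6 and a bond order of 1.44 for C6-C8. The next ring bond has a bond order of 1.38 for C8-C5. Averaged, the two forming and breaking bonds have made 49% of their change in bond order on average. The same structure has a synchronicity of 0.95 at the transition state. As for where the saddle point lies on the way, the blind forecast that the transition state would be central holds: the saddle point is central.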